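Look at the two structures with me, and hear the forecast before any number. The forecaster reasoned that an azide meeting a doubly substituted alkene would close a ring in one go. It reasoned that the cyanomethyl group should pull the frontier orbitals of the azide down, so that the terminal nitrogen would be the electrophilic end. The forecaster thought that the cyclopropyl group would feed electron density into the alkene, and that the methylene carbon should be its nucleophilic site. To the forecaster, the substituted nitrogen would meet the carbon bearing methyl and cyclopropyl with some difficulty, so that bond was expected to be the longer of the two at the saddle point. The forecaster argued that the azide would have to bend and that the alkene should give up its conjugation with the three-membered ring, which it thought would put the barrier in the middle-to-high range for cycloadditions of this kind. It expected the two substituents on one carbon to add something on top. As for the look of the saddle point, the forecaster judged that both new bonds would be substantially made and that the azide should be bent a good way toward its ring shape, and it guessed a central transition state.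

Now the names, so that you can follow what comes: partner A is `N#CC[N:9]=[N+:8]=[N-:4]`, which bears N4, N8 and N9, and partner B is `[CH2:2]=[C:5](C)C1CC1`, which bears C2 and C5. What must happen, read from the drawings alone? N9-C5 forms and N4-C2 forms, and the product `C[C@@:5]1(C2CC2)[CH2:2][N:4]=[N:8][N:9]1CC#N` holds a ring of five atoms. C5-C2 drops to a single bond, and so does N8-N9. You can see as well that N9 carries the cyanomethyl group, that C5 carries the methyl and the cyclopropyl group, and that C2 is the methylene end.

Does it all happen in one go? In the calculation, the path has a single stage. The optimised saddle point has a single imaginary frequency of 343i cm-1, and there the reacting atoms form a ring of five atoms.

Where do the two new bonds stand at that point? Take the bond at the substituted carbon; the geometry shows N9-C5 measuring 2.27 Å at the transition state. On this distance, the forecast of 2.40 Å for N9-C5 was 0.13 Å too long, which counts as a hit. Now turn to the methylene end, where you find N4-C2 measuring 2.10 Å. The forecast of 2.12 Å for N4-C2 was 0.02 Å too long, which counts as a hit.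

Distances are one way of looking; bond orders are another. A word on definitions: bond orders are Wiberg bond orders in the IAO basis and charges are IAO charges, at B3LYP-D3(BJ)/def2-SVP. With that settled, N9-C5 has covered 26% of the way to its product bond order at the transition state, and N4-C2 has covered 39% of the way to its product bond order. Averaged over the pair, the two forming bonds have made 32% of their change in bond order on average. So what is the character of this saddle point? The blind forecast that the transition state would be central does not hold: this is an early transition state.

How high is the barrier, then? Here we need energies for the first time, so take note of the convention: unless something else is named, an energy here is an electronic energy with zero-point energy at ωB97M-V/def2-TZVP on geometries from B3LYP-D3(BJ)/def2-SVP in the gas phase, and a barrier is counted from the complex of the two partners. Going through several functionals, you get a spread: on the geometries optimised at B3LYP-D3(BJ)/def2-SVP, the saddle point's and those of the minima on both sides, the barrier in electronic energy with zero-point energy above the complex of the two partners in the gas phase comes to 16.8 kcal/mol at B3LYP-D3(BJ)/def2-SVP, 18.1 kcal/mol at B3LYP/6-31G(d), 20.7 kcal/mol at M06-2X/6-31G(d), 19.0 kcal/mol at PBE0-D3(BJ)/def2-TZVP and 22.5 kcal/mol at ωB97M-V/def2-TZVP. For the value named at the end of that series, the blind forecast of 22.0 kcal/mol for the barrier in electronic energy with zero-point energy above the complex of the two partners at ωB97M-V/def2-TZVP//B3LYP-D3(BJ)/def2-SVP in the gas phase was 0.5 kcal/mol too low, which counts as a hit.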